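At the reactant end of the path, before any bond has started to change, the two molecules on the left of this reaction stand as drawn: `COC(=O)[N-:2][N+:8](C)=[CH2:5].CO[C:1]#[C:9]C>>COC(=O)[N:2]1[N:8](C)[CH2:5][C:9](C)=[C:1]1OC`. The step drawn here, read from left to right, is a 1,3-dipolar cycloaddition of an azomethine imine to an alkyne. The azomethine imine is `COC(=O)[N-:2][N+:8](C)=[CH2:5]`. Its three-atom chain runs from N2 through N8 to C5. N2 carries the formal negative charge and bears a methoxycarbonyl group. N8 carries the formal positive charge, bears a methyl group and is joined to C5 by a double bond. C5 is a methylene end, with two hydrogens and no other group on it. The alkyne is `CO[C:1]#[C:9]C`. Its two reacting carbons are joined by the triple bond C9-C1, and the two ends of that bond carry different groups: C1 bears a methoxy group through its oxygen, and C9 bears a methyl group.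

Each end of the three-atom chain has to meet one carbon of the alkyne, and the drawn product gives the pairing. C5-C9 is a new bond, between the methylene end and the methyl-bearing carbon. N2-C1 is a new bond, between the nitrogen with the methoxycarbonyl group and the methoxy-bearing carbon. Two bonds form and none breaks. Two further bonds appear in the drawing with a changed order. C5-N8 drops to a single bond. C9-C1, a triple bond in the alkyne, stands as a double bond in the product. The nitrogen-nitrogen bond is drawn single on both sides of the reaction.

The product is `COC(=O)[N:2]1[C:1](OC)=[C:9](C)[CH2:5][N:8]1C`, a neutral molecule with no formal charges, and it holds a five-membered ring of two nitrogens and three carbons. Every group stays on its atom: N2 keeps the methoxycarbonyl group, N8 and C9 each keep a methyl group, C1 keeps the methoxy group, and C5 remains a methylene carbon. C1 is now bonded to both N2 and the methoxy oxygen, and it is joined by the ring's double bond to C9.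

At B3LYP-D3(BJ)/def2-SVP in the gas phase: electronic energies, counted from the complex of the two partners; a bond's progress is the share made of its change in Wiberg bond order between the path's two ends. 11.7 kcal/mol up to the saddle point, -58.1 kcal/mol from end to end of the path. The saddle point has C5-C9 at 2.15 Å (bond order 0.34) and N2-C1 at 2.59 Å (bond order 0.14). At the saddle point the two forming bonds have come 24% of their way on the mean; its class, 57 steps computed alike, has a median of 24%, with eight of ten from 23% to 26%: this step lies at that median. Up to a reaction energy of -58.7 kcal/mol, their median, these steps make up the more downhill half, with saddle points at a median of 24%; the other half at 25%: within a point of each other: in this class the two halves do not part; this step is of the less downhill half. Three classes, computed alike and ordered by their median reaction energies, each with that median and, behind it, the median of how far the bonds have come at its saddle points: this step's class, 57 steps: -58.7 kcal/mol, 24%; a 1,3-dipolar cycloaddition of a sulfine (a thiocarbonyl oxide) to an alkene, 299 steps: -30.6 kcal/mol, 37%; a [2+2] cycloreversion of a cyclobutanone to a ketene and an alkene, 32 steps: +22.7 kcal/mol, 52%. In this step's class the bonds have come within 2 points of the class's median in eight of ten or more of the steps: so much to allow for on a next step of the class. At the more reliable ωB97M-V/def2-TZVP the median reaction energy for the 1,3-dipolar cycloaddition of a sulfine to an alkene would be about -27 kcal/mol in place of -30.6 kcal/mol.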